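How high is the barrier of this allylic azide step, and what should I allow on the next one like it?

Look first at the drawing: `CO[C:3](=[CH2:9])[CH2:6][N:1]=[N+:5]=[N-:2]>>CO[C:3]([CH2:9][N:2]=[N+:5]=[N-:1])=[CH2:6]`. C3 carries a methoxy group and stands between two methylene carbons, C6 and C9. C6 carries the azide chain through N1, with N5 in the middle and N2 at the chain's end, and C9 is a bare methylene joined to C3 by the double bond. As drawn, from left to right, this step is a [3,3]-sigmatropic shift of an allylic azide (Winstein rearrangement). The molecules on the two sides of this step are the same, though atoms have changed places: the step is degenerate. N2-C9 forms and N1-C6 breaks in the same step. C3-C9 drops to a single bond, and C6-C3 rises to a double bond. In the product, C9 bears the azide chain through N2, N1 is the chain's end atom, and C6 is the bare methylene.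

The geometries come from B3LYP-D3(BJ)/def2-SVP; the barriers, electronic energies in the gas phase, count from the reactant at its lowest located minimum. 29.0 kcal/mol at B3LYP-D3(BJ)/def2-SVP, 26.7 kcal/mol at B3LYP-D3(BJ)/def2-TZVP: this step's barrier moves by -2.3 kcal/mol between the two. The moves of 141 steps computed alike in its class have the median -2.2 kcal/mol; the middle eight tenths reach from -2.7 kcal/mol to -1.6 kcal/mol: this step lies inside that span. The B3LYP-D3(BJ)/def2-TZVP barrier of a next step computed alike is estimated from its B3LYP-D3(BJ)/def2-SVP barrier by adding the class's median, and 0.6 kcal/mol is the allowance: among the steps counted the allowance covered eight of ten or more. With nothing added this step's barriers at B3LYP-D3(BJ)/def2-SVP and at B3LYP-D3(BJ)/def2-TZVP lie 2.3 kcal/mol apart; after the median is added the sum, 26.8 kcal/mol, stands 0.1 kcal/mol away, within the allowance. This step belongs to the 141 steps counted.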